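`C[Si](C)(C)C/[CH:3]=[O+:9]/[BH3-:1]`

H1-C3 has to form and B1-H1 has to break in `C[Si](C)(C)C/[CH:3]=[O+:9]/[BH3-:1]>>C[Si](C)(C)C[CH2:3][O:9][BH2:1]`.

The step drawn here, read from left to right, is a hydride shift from boron to carbon in the Lewis adduct of a borane and a carbonyl compound.

What is the molecule on the left? It is an aldehyde with its oxygen, O9, bonded to boron. B1 carries three hydrogens, H1 among them, and a formal negative charge. O9 carries a formal positive charge and a double bond to C3. C3 holds one hydrogen and a methylene group, and that methylene is bonded to the silicon of a trimethylsilyl group.

What is the molecule on the right? It is a neutral alkoxyborane, in which O9 links C3 to B1 and neither boron nor oxygen bears a formal charge.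

What is new at the reacting atoms? C3-O9 drops to a single bond. C3 holds two hydrogens, the former H1 one of them, beside the methylene group, and B1 holds two hydrogens.

By reaction energy is meant the difference between the reactant and the product, each at its lowest located minimum; all energies are electronic energies in the gas phase; one set of geometries, optimised at B3LYP-D3(BJ)/def2-SVP, serves both levels.

From B3LYP-D3(BJ)/def2-SVP to B3LYP-D3(BJ)/def2-TZVP this step's reaction energy goes from -31.6 kcal/mol to -30.1 kcal/mol; that is a shift of +1.5 kcal/mol.

Over 253 counted steps of this class, shifts run from +0.3 kcal/mol to +1.5 kcal/mol in eight cases of ten, with a median of +1.1 kcal/mol; among those counted, this step lies at the upper end of that span.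

For a further step in this class, add 1.1 kcal/mol to the value at B3LYP-D3(BJ)/def2-SVP, and the result estimates that step's reaction energy at B3LYP-D3(BJ)/def2-TZVP; 0.8 kcal/mol is the margin (how far that span reaches from its median); that margin is on the change of level alone.

On this step: -31.6 kcal/mol plus 1.1 kcal/mol gives -30.5 kcal/mol; the value computed at B3LYP-D3(BJ)/def2-TZVP is -30.1 kcal/mol, a gap of 0.4 kcal/mol, inside the margin.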